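Question: which bonds are new and which are gone in the step `COC(=O)[C:5](C#N)=[N+:8]=[N-:3].CC[C:7]#[CH:1]>>CC[C:7]1=[CH:1][C@@:5](C#N)(C(=O)OC)[N:8]=[N:3]1`, and what sits at its reacting atoms?

Answer: on the left, `COC(=O)[C:5](C#N)=[N+:8]=[N-:3]` is a diazo compound whose carbon C5 carries a methyl ester group and a cyano group; its diazo unit runs from C5 through N8, with a formal positive charge, to the terminal N3, with a formal negative charge. Its partner `CC[C:7]#[CH:1]` is a terminal alkyne, in which C1 carries a hydrogen and C7 an ethyl group. As drawn, from left to right, this step is a 1,3-dipolar cycloaddition of a diazo compound to an alkyne. The product `CC[C:7]1=[CH:1][C@@:5](C#N)(C(=O)OC)[N:8]=[N:3]1` is a single neutral molecule with a ring of five atoms, C5, C1, C7, N3 and N8. Two bonds are new: C5-C1 forms between the diazo carbon and the alkyne carbon bearing the hydrogen, and N3-C7 forms between the terminal nitrogen and the alkyne carbon bearing the ethyl group. No pair of bonded atoms comes apart in the drawing. C5-N8 drops to a single bond, and C1-C7 goes from a triple bond to a double bond. Both formal charges of the diazo unit are gone. In the product, C5 has four different substituents, namely C1, N8, the ester group and the cyano group, and it is drawn with one defined configuration.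

A reaction energy is the difference between the separate, relaxed molecules of the two sides; all energies are electronic energies in the gas phase; both levels are run on one set of geometries, from B3LYP-D3(BJ)/def2-SVP. At B3LYP/def2-SVP this step's reaction energy is -33.7 kcal/mol; at B3LYP-D3(BJ)/def2-SVP it is -40.6 kcal/mol: the reaction energy shifts by -6.9 kcal/mol. Over 479 counted steps of this class, the median shift is -7.3 kcal/mol and eight of ten fall between -9.5 kcal/mol and -5.5 kcal/mol; among those counted, this step lies inside that span. With a further step of this class in hand, the reaction energy at B3LYP-D3(BJ)/def2-SVP is estimated as the one at B3LYP/def2-SVP less 7.3 kcal/mol, usually to within 2.2 kcal/mol (how far the span above reaches from its median); the margin is on the shift between the two levels alone, not on how accurate either level is. This step by the rule: -33.7 kcal/mol less 7.3 kcal/mol comes to -41.0 kcal/mol, where B3LYP-D3(BJ)/def2-SVP gives -40.6 kcal/mol, a gap of 0.4 kcal/mol, inside the margin.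

How often such an estimate holds was counted on some computed cases of the class; for further cases it may hold less often.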